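The bonds to be made in `c1ccc([N+:7](=[CH2:3])[O-:9])cc1.CC/[CH:4]=[CH:1]/C=O>>CC[C@H:4]1[O:9][N:7](c2ccccc2)[CH2:3][C@@H:1]1C=O` are C3-C1 and O9-C4, and every atom of the two partners ends up in the product. No bond breaks outright. C3-N7 drops to a single bond, and C1-C4 drops to a single bond.

One partner is a nitrone: C3 is a methylene end, double-bonded to N7; N7 carries the phenyl group and a formal plus charge; O9, singly bonded to N7, carries a formal minus charge. The other partner is an unsaturated aldehyde: C1 and C4 are the two carbons of its double bond, C1 bears the formyl group and C4 bears the ethyl group. Three atoms of the nitrone, C3, N7 and O9, and two atoms of the aldehyde, C1 and C4, take part. The two ends of the nitrone unit each meet one carbon of the double bond: C3 meets C1, and O9 meets C4.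

The product is an isoxazolidine, a saturated five-membered ring that runs O9, N7, C3, C1, C4 and back to O9. Drawn this way, the ring closes at two places: at C3-C1 on the carbon side and at O9-C4 on the oxygen side. N7 and O9 remain neighbours, joined by a bond drawn single on both sides of the arrow, and the product as drawn bears no formal charge. The phenyl group stays on N7, the formyl group stays on C1 next to C3, and the ethyl group stays on C4 next to O9. C3 remains a methylene group, now inside the ring, while C1 and C4 are stereocentres in the product as drawn.

Both new bonds belong to one step, and at its transition state the reacting atoms form a ring of five atoms; that transition state is exo, with the aldehyde's carbonyl group s-trans to the reacting C1-C4 double bond. How high is the barrier of this step?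

Each number in a solvent rests on single points at the gas-phase geometries, in electronic energy at B3LYP-D3(BJ)/def2-SVP, and is set against the gas phase; the barrier is counted from the complex of the two partners; up to 0.5 kcal/mol counts as about the same. For this step the calculation finds a barrier of 12.9 kcal/mol in the gas phase. With the conductor-like model, acetonitrile lowers the barrier by 0.9 kcal/mol; toluene lowers it by 0.5 kcal/mol: the second counts as about the same as in the gas phase. With SMD, acetonitrile lowers the barrier by 1.4 kcal/mol; toluene lowers it by 0.6 kcal/mol. Which of the two continuum models is used, the conductor-like one or SMD, moves the barrier by no more than 0.5 kcal/mol for either solvent. The charges are IAO charges. The labelled atoms are C3, N7 and O9 of the nitrone and C1 and C4 of the aldehyde: at them C3-C1 forms, O9-C4 forms, C3-N7 drops to a single bond and C1-C4 drops to a single bond. Signs aside, the labelled atoms bear 0.27 e less charge at the transition state than at the reactant end of the path. Of every 100 steps computed alike whose labelled atoms bear over 0.10 e less charge, signs aside, at the transition state, acetonitrile in the conductor-like model lowers the barrier in 31, leaves it about the same in 36 and raises it in 33: this step is one of the 31 with the lower barrier; in SMD acetonitrile lowers this step's barrier.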